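Which bonds change in this step, and what sits at the reacting atoms?

The groups at the reacting atoms can be read off the drawing: `CC(=O)N(C)[C:2]1=[CH:1][C:10](=[O:6])[C:9](=[O:8])[O:3]1>>CC(=O)N(C)[C:2]([CH:1]=[C:10]=[O:6])=[O:3].[C-:9]#[O+:8]`. The step drawn here, read from left to right, is a loss of carbon monoxide from a furan-2,3-dione to an alpha-oxoketene.

On C2 of the reactant sits a nitrogen that carries a methyl group and an acetyl group. C2 is also bonded to the ring oxygen O3 and joined by a double bond to C1, which carries one hydrogen. The ring of the reactant has five atoms: O3, C2, C1, C10 and C9. C10 and C9 are neighbouring carbonyl carbons, C10 with O6 and C9 with O8, and C9 is the one bonded to O3. Two bonds break: O3-C9 and C9-C10. C9 and O8 leave as carbon monoxide, where C9-O8 rises to a triple bond, with a negative formal charge on C9 and a positive one on O8. In the open chain of the alpha-oxoketene, O3-C2 rises to a double bond, C1-C2 drops to a single bond, and C10-C1 rises to a double bond. C10 there carries two double bonds, one to C1 and one to O6.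

All barriers rest on electronic energies from B3LYP-D3(BJ)/def2-SVP; the geometries are those optimised in the gas phase, and a solvent model enters by single-point energies on them; every barrier is taken from the reactant at its lowest located minimum. The barrier of this step is 23.6 kcal/mol in the gas phase, 27.8 kcal/mol in a conductor-like polarizable continuum model of acetonitrile; the shift with the change of medium is +4.2 kcal/mol. Looking at all 368 counted steps of this class, the median of the shifts is +3.1 kcal/mol, and +1.8 kcal/mol to +3.7 kcal/mol is the span of eight in ten; this step belongs to those counted and lies above that span. When a further step of the class is taken up, add 3.1 kcal/mol to its barrier in the gas phase to estimate the one in the conductor-like model of acetonitrile, the margin being 1.3 kcal/mol, the farthest that the span runs from its median; the margin speaks of the shift alone and leaves open whether the continuum model is right. Carried out on this step, the rule gives 23.6 kcal/mol plus 3.1 kcal/mol, that is 26.7 kcal/mol, and the calculation in the conductor-like model of acetonitrile has 27.8 kcal/mol, so that 1.1 kcal/mol lies between the two, inside the margin; had nothing been added, 4.2 kcal/mol would lie between the two; the margin goes by the span's longer side, so a step past the end that lies nearer the median may still be inside it.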